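In `[CH2:5]=[CH:4][O:9][C@H:1]([CH:6]=[CH2:3])c1ccccc1` the carbon C1 bears a phenyl ring, the ether oxygen O9 and a vinyl group made of C6 and C3. On the other side of O9 stands a second vinyl group, C4 and C5. The chain C3, C6, C1, O9, C4, C5 counts six atoms, and its two ends are methylene carbons. In going to `[O:9]=[CH:4][CH2:5][CH2:3]/[CH:6]=[CH:1]\c1ccccc1` the bond C5-C3 forms and O9-C1 breaks. C4-O9 rises to a double bond, as does C1-C6, while C5-C4 drops to a single bond, and so does C6-C3. The reacting atoms form a ring of six in the transition state, and its shape is a boat.

The forecaster reasoned that the phenyl group on C1 should lower the barrier against the unsubstituted ether, since the breaking bond is benzylic and the developing positive character at C1 would spread into the ring. It thought that the boat shape would cost energy against a chair through eclipsing and a closer approach of the two ends. The forecaster expected the reaction to release energy, because a carbonyl group would replace a carbon-carbon double bond. It reasoned that the new alkene would gain conjugation with the phenyl ring, and that the cis geometry would forfeit part of that gain through twisting.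

An energy needs a convention: unless something else is named, an energy here is an electronic energy at ωB97M-V/def2-TZVP on geometries from B3LYP-D3(BJ)/def2-SVP in the gas phase, and a barrier is counted from the reactant at its lowest located minimum. At this level the calculation gives a barrier of 36.7 kcal/mol. On the height, the forecast of 30.0 kcal/mol for the barrier came out 6.7 kcal/mol too low. On the energy balance of the step, the blind forecast of -20.0 kcal/mol for the reaction energy between the separate, relaxed molecules of the two sides at ωB97M-V/def2-TZVP came out 2.2 kcal/mol too low.

Zero-point energy is the vibrational energy that a molecule keeps even at absolute zero. Here going from electronic energy to electronic energy with zero-point energy lowers the barrier by 1.3 kcal/mol. Enthalpy adds the thermal energy of translation, rotation and vibration. At this level going from electronic energy to enthalpy lowers the barrier by 1.7 kcal/mol. Free energy takes in the entropy as well, with every vibration treated as a harmonic oscillator. The calculation gives a barrier of 36.1 kcal/mol in free energy (harmonic, 1 atm) above the reactant at its lowest located minimum at ωB97M-V/def2-TZVP//B3LYP-D3(BJ)/def2-SVP in the gas phase. In the treatment of low modes after Grimme, the entropy of each vibration is a blend of a harmonic oscillator's and a free rotor's, and the softer the vibration, the more of the rotor goes into it. With it the calculation gives a barrier of 35.9 kcal/mol in free energy (low modes after Grimme, 1 atm) above the reactant at its lowest located minimum at ωB97M-V/def2-TZVP//B3LYP-D3(BJ)/def2-SVP in the gas phase. The standard state fixes the concentration to which a free energy refers. For the harmonic treatment the calculation gives a barrier of 36.1 kcal/mol in free energy (harmonic, 1 M) above the reactant at its lowest located minimum at ωB97M-V/def2-TZVP//B3LYP-D3(BJ)/def2-SVP in the gas phase.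

The second choice is the starting point. Here the calculation gives a barrier of 31.9 kcal/mol in electronic energy above the minimum at the reactant end of the path at ωB97M-V/def2-TZVP//B3LYP-D3(BJ)/def2-SVP in the gas phase. The third choice is the level of theory: the same saddle point gives a barrier in electronic energy above the reactant at its lowest located minimum of 29.3 kcal/mol at B3LYP-D3(BJ)/def2-SVP, 27.8 kcal/mol at B3LYP-D3(BJ)/def2-TZVP, 33.1 kcal/mol at PBE0-D3(BJ)/def2-SVP, 31.7 kcal/mol at PBE0-D3(BJ)/def2-TZVP and 36.7 kcal/mol at ωB97M-V/def2-TZVP.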